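The forecaster could see the two drawn structures, the list of bonds that change, and the level and medium at which the answer was wanted; it could see no number from the calculation. The reactant `C[C:4](C[C:7](C)(C)[CH:5]=O)=[O:9]` is an open chain in which the quaternary carbon C7 bears two methyl groups and the formyl carbon C5, and is joined through one methylene group to the ketone carbon C4, whose oxygen is O9. The product `C[C@@:4]1([O:9][CH:5]=O)C[C:7]1(C)C` is a single molecule holding a three-membered ring. Set side by side, the drawings show what must change: C7-C5 breaks, C5-O9 forms, and C7-C4 forms. In the product the formyl group sits on O9, and the three-membered ring is made of C7, C4 and the methylene carbon between them. The four reacting atoms, C7, C5, O9 and C4, form a ring of four at the transition state.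

The forecaster pictured a compact arrangement in which the formyl carbon would sit between C7 and O9 while C7 would reach toward C4. It reasoned that a shift of an acyl group of this kind, coupled to ring closure, would lack a good orbital match. The forecaster thought that the barrier should therefore be set by the cost of cleaving a carbon-carbon bond, lessened by the partial bonding of the migrating group. The two methyl groups on C7 were expected to help the closure geometrically, but the forecaster judged that this would not change the barrier dramatically. On the geometry, the forecaster reasoned that O9 would attack a carbonyl carbon from the side, so that the new carbon-oxygen contact should remain long. It expected the ring-closing carbon-carbon contact to be longer again, since the forecaster thought that the transfer of the formyl group would be further advanced than the closure. With making and breaking both assumed to be similarly advanced, the forecaster concluded that the transition state would be central.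

The geometry of the saddle point comes before any energy. The calculation gives C7-C4 at 1.94 Å and C5-O9 at 1.70 Å and C7-C5 at 2.13 Å at the transition state. To read these distances as degrees of bonding a convention is needed: charges are IAO charges and bond orders are Wiberg bond orders in the IAO basis, at B3LYP-D3(BJ)/def2-SVP on the data set's geometries. On that footing the calculation gives C7-C4 with a bond order of 0.37 at the transition state, C5-O9 with a bond order of 0.52 and C7-C5 with a bond order of 0.36. The ketone bond is part of the four-membered ring as well, and the calculation gives C4-O9 with a bond order of 1.15. On the two new bonds: the bond order of C5-O9 at the transition state, 0.52, is larger than that of C7-C4, 0.37. As shares of each bond's change, C7-C4 has made 39% of its change in bond order at the transition state, and C5-O9 has made 46% of its change in bond order. For the bond to the formyl carbon, C7-C5 has made 62% of its change in bond order. Over the set, the three forming and breaking bonds have made 49% of their change in bond order on average, and the calculation gives a synchronicity of 0.87 at the transition state.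

The question of height needs its own convention: what follows is electronic energy at B3LYP-D3/TZVP in the gas phase wherever nothing else is named, with each barrier counted from the reactant as the data set optimised it on its own. The RGD1 data set reports no path followed from this saddle point at a DFT level; it assigned the saddle point to this reaction with a trained classifier; the energies, at B3LYP-D3/TZVP, are the set's own, and the bond orders and charges are ours, at B3LYP-D3(BJ)/def2-SVP on the set's geometries. The calculation gives a barrier in electronic energy at B3LYP-D3/TZVP in the gas phase (above the reactant as the data set optimised it on its own) that comes to 72.6 kcal/mol. For the balance of the two sides it gives a reaction energy in electronic energy at B3LYP-D3/TZVP in the gas phase (between the molecules of the two sides, each as the data set optimised it on its own) that comes to 12.6 kcal/mol. For the back reaction it gives a reverse barrier of 60.0 kcal/mol in electronic energy at B3LYP-D3/TZVP in the gas phase (above the product as the data set optimised it on its own).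

The verdicts can now be taken item by item. On the ring-closing bond: the blind forecast of 2.15 Å for C7-C4 at the transition state was 0.21 Å too long. On the bond from the formyl carbon to oxygen: the forecast of 1.95 Å for C5-O9 was 0.25 Å too long. On the position of the saddle point: the blind forecast that the transition state would be central holds: this is a central transition state. On the height: the blind forecast of 60.0 kcal/mol for the barrier in electronic energy at B3LYP-D3/TZVP in the gas phase (above the reactant as the data set optimised it on its own) was 12.6 kcal/mol too low.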